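The ring of atoms in which the bonds change, in `C[N-:2][N+:4]#[C:7]C(F)(F)F.CC[C:8]#[C:3]C>>CC[c:8]1[c:7](C(F)(F)F)[n:4][n:2](C)[c:3]1C`, is a ring of five atoms at the saddle point: N2, N4, C7, C8 and C3. The step drawn here, read from left to right, is a 1,3-dipolar cycloaddition of a nitrile imine to an alkyne.

What does each molecule bring to those atoms? The nitrile imine `C[N-:2][N+:4]#[C:7]C(F)(F)F` brings a chain of three: N2, N4 and C7. The alkyne `C[C:3]#[C:8]CC` brings two: C8 and C3, the carbons of its triple bond.

What sits on the chain of the nitrile imine? N2 bears a methyl group and the formal negative charge. N4, in the middle, bears the formal positive charge and carries no group at all. It is joined to C7 by a triple bond. C7 bears the trifluoromethyl group, so the two ends of the chain carry different groups: methyl on the nitrogen end, trifluoromethyl on the carbon end.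

What sits on the alkyne? C8 bears an ethyl group and C3 a methyl group. Each of these two carbons has one group and its triple bond, and no hydrogen stands on either of them.

Which new bonds join the two molecules? Two bonds form. C7-C8 links the carbon that bears the trifluoromethyl group to the carbon that bears the ethyl group. N2-C3 links the nitrogen that bears a methyl group to the carbon that bears the other methyl group. Each end of the chain of three thus meets one end of the alkyne. No bond is drawn as breaking, and no atom leaves: every atom of both reactants stands in the one product.

What becomes of the bonds already there? C7-N4 and C8-C3 are each drawn triple on the left, and on the right both are bonds of the new ring. N2 and N4 stay joined to each other.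

What does the product look like? It is the pyrazole `CC[c:8]1[c:7](C(F)(F)F)[n:4][n:2](C)[c:3]1C`, a ring of five atoms as drawn, and it shows no formal charge. Going round from N2, the ring carries a methyl group on N2, a methyl group on C3, an ethyl group on C8 and the trifluoromethyl group on C7, while N4 stays bare, next to N2 and C7.

Counted from the complex of the two partners, the energies are electronic, at B3LYP-D3(BJ)/def2-SVP in the gas phase; how far a bond has come is measured by the share made of its change in Wiberg bond order from end to end of the path. This step's barrier is 11.4 kcal/mol and its reaction energy -105.7 kcal/mol. The saddle point in numbers: C7-C8 2.33 Å (bond order 0.22) and N2-C3 2.51 Å (bond order 0.16).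

15%: so far, on the mean, the two forming bonds have come at the saddle point; over 149 steps of the class, computed alike, the median is 15%, and the middle eight tenths run from 13% to 17%: this step lies inside that span. Up to a reaction energy of -107.9 kcal/mol, their median, these steps make up the more downhill half, with saddle points at a median of 14%; the other half at 16%: 2 points apart, the more downhill half the less far along, but step by step the tie is weak (a correlation of +0.44 between reaction energy and progress; under +0.50): in this class the two halves do not part clearly; this step is of the less downhill half. Beside two other classes computed alike, from the most downhill on, each with its median reaction energy and the median of how far the bonds have come at its saddle points: this step's own class, 149 steps: -107.9 kcal/mol, 15%; 165 steps of the kind a hetero-Diels-Alder reaction of a heterodiene with an alkene: -29.0 kcal/mol, 35%; 382 steps of the kind an azide-tetrazole ring closure: +0.9 kcal/mol, 36%. In this step's class the bonds have come within 2 points of the class's median in eight of ten or more of the steps: so much to allow for on a next step of the class. At the more reliable ωB97M-V/def2-TZVP the median reaction energy for the azide-tetrazole ring closure would be about -5 kcal/mol in place of +0.9 kcal/mol, so over half of the steps counted for it are downhill, not uphill.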